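How high is the barrier for this step? Before we touch any energy, we put the drawing on the board and read both sides of it.

`Cc1nc(Nc2ccc(F)cc2)nc2c1[C:1](=[O:3])CC(C)(C)C2.[MnH:7]<-1<-2(<-[C-]#[O+])(<-[C-]#[O+])<-[NH:6](CC[P:4]1(C(C)C)C(C)C)CC[P:8]2(C(C)C)C(C)C>>Cc1nc(Nc2ccc(F)cc2)nc2c1[C@@H:1]([O-:3])CC(C)(C)C2.[Mn+:7]<-1<-2(<-[C-]#[O+])(<-[P:4](C(C)C)(C(C)C)CC[NH:6]1CC[P:8]2(C(C)C)C(C)C)<-[C-]#[O+]`

What happens here is the shift of a hydride from a pincer complex of manganese to a carbonyl group, as far as the ion pair. We take the metal first. In the starting complex Mn7 bears two carbon monoxide ligands and an amine pincer with two diisopropylphosphino arms. The neural network potential OrbMol v2 produced coordinates and energies. The pincer holds Mn7 through P4, N6 and P8, and an ethylene link joins N6 to each phosphorus. Mn7 also carries H7, and N6 carries H6. The partner is a ketone. Its carbonyl carbon C1 bears O3 and is bonded directly to a pyrimidine. C1 belongs to a carbocycle fused to that pyrimidine, and the carbocycle holds a gem-dimethyl carbon. The pyrimidine itself carries a methyl group and a fluorophenylamino group.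

On the end side of the drawing, O3 carries a negative charge and Mn7 a positive one. C1 there has four different groups on it, drawn with a defined configuration. Both carbon monoxide ligands stay on Mn7 across the drawing, and P4, N6 and P8 stay on it too.

Now we ask what the drawing leaves open. Which atoms take part in the change? As drawn, C1-H7 forms, and Mn7-H7 breaks. Does the metal let go of H7 completely? The drawing leaves it out, but at the end H7 is still held by Mn7 as well. What does H6 do, sitting on N6 beside the moving hydrogen? H6 stays on N6, and at the end it holds O3 in an ion pair, and its own move was not followed. How do the partners sit before the transfer begins? At the start the two drawn molecules form a single complex. Which electronic state do we carry along the path? All three points were computed with paired spins, as a singlet.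

Now the shape. No bond lengths are given for the start and the end, as too few were checked. We look at the moving hydrogen first. C1-H7 reads 1.55 Å at the transition state, and Mn7-H7 is 1.75 Å in the transition state. Then we turn to the carbonyl and its neighbour on nitrogen. O3-C1 is 1.26 Å at the transition state, and at the saddle point O3···H6 measures 1.89 Å. N6-H6 is 1.03 Å at the transition state. Last comes the pincer grip on Mn7. At the saddle point Mn7-N6 measures 2.13 Å. Mn7-P4 is 2.34 Å at the saddle point, and at the saddle point Mn7-P8 measures 2.28 Å.

Now the energies. OrbMol v2 imitates ωB97M-V/def2-TZVPD; a small network taught at that level on like steps corrected the electronic energies. Zero-point energy is left out of the electronic energies, while a hydrogen moves in this step. Energies are gas-phase electronic energy, measured from the starting form. Going forward, we write down a 16.0 kcal/mol barrier. A single conformer and arrangement of the partners was followed, and a lower one is not ruled out. The end lies 14.1 kcal/mol above the start. Beside it we also write 1.9 kcal/mol for the reverse step. In one direction, forward or back, the barrier lies near the method's error.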